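`Cl[c:5]1o[cH:1][cH:3][cH:8]1.O=C[CH:4]=[CH2:2]`

Start with the ring of atoms in which the bonds change, and trace it with your finger: C5, C8, C3, C1, then across to C2 and C4, and back to C5. At the saddle point these reacting atoms form a ring of six atoms, in the endo arrangement, with the aldehyde's carbonyl group s-cis to the C4-C2 double bond. Where do the atoms come from? Four of them belong to `Cl[c:5]1o[cH:1][cH:3][cH:8]1`, whose C5 carries the chlorine and whose C1 stands on the other side of the ring oxygen. The remaining pair, C4 and C2, is the carbon-carbon double bond of `O=C[CH:4]=[CH2:2]`, and C4 is the end that bears the aldehyde group.

What has to happen? Two bonds form: C5-C4 is a new bond, and C1-C2 is a new bond. Inside the ring, C5-C8 drops to a single bond, C3-C1 drops to a single bond, and C4-C2 drops to a single bond, while C8-C3 rises to a double bond. You end at `O=C[C@H:4]1[C@:5]2(Cl)O[C@@H:1]([CH:3]=[CH:8]2)[CH2:2]1`, in which the oxygen bridges C5 and C1.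

Now the point of today's hour. The saddle point and the minima on both sides were optimised at B3LYP-D3(BJ)/def2-SVP, and the other levels are single points on those structures. How high is the barrier at the geometry's own level, and what does each of the other levels say of it? Before any energy you need the convention: energies are given in electronic energy at B3LYP-D3(BJ)/def2-SVP in the gas phase, unless something else is named, and a barrier is counted from the separated molecules.

For the climb to the saddle point the calculation finds a barrier of 11.4 kcal/mol in electronic energy above the separated molecules at B3LYP-D3(BJ)/def2-SVP in the gas phase. Take the next level on the same structures and you obtain a barrier of 16.9 kcal/mol in electronic energy above the separated molecules at M06-2X/def2-TZVP//B3LYP-D3(BJ)/def2-SVP in the gas phase. The third level yields a barrier of 16.4 kcal/mol in electronic energy above the separated molecules at ωB97X-D/6-311+G(d,p)//B3LYP-D3(BJ)/def2-SVP in the gas phase.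

And where does the product lie? At the geometry's own level you find a reaction energy in electronic energy between the separate, relaxed molecules of the two sides at B3LYP-D3(BJ)/def2-SVP in the gas phase that comes to -11.4 kcal/mol. The second level has a reaction energy in electronic energy between the separate, relaxed molecules of the two sides at M06-2X/def2-TZVP//B3LYP-D3(BJ)/def2-SVP in the gas phase that comes to -12.1 kcal/mol. With the third comes a reaction energy in electronic energy between the separate, relaxed molecules of the two sides at ωB97X-D/6-311+G(d,p)//B3LYP-D3(BJ)/def2-SVP in the gas phase that comes to -15.5 kcal/mol.

How far, then, does each barrier stand from the one you met at the start? In the computed values, going from B3LYP-D3(BJ)/def2-SVP to M06-2X/def2-TZVP//B3LYP-D3(BJ)/def2-SVP, in electronic energy in the gas phase, raises the barrier, counted from the separated molecules, by 5.5 kcal/mol. For the remaining level, going from B3LYP-D3(BJ)/def2-SVP to ωB97X-D/6-311+G(d,p)//B3LYP-D3(BJ)/def2-SVP, in electronic energy in the gas phase, raises the barrier, counted from the separated molecules, by 5.0 kcal/mol.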